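`COC[C:5](=[O:4])/[CH:1]=[C:3](/C)[O:7][CH:9]=O`

Notes to self, so I can redo this one from the drawing alone. Start with what sits where. C5 is a ketone carbon: it carries O4 as its carbonyl oxygen and a methoxymethyl group. Next to it is C1, which carries one hydrogen and links C5 to C3. C3 carries a methyl group and O7. O7 in turn carries C9, the carbon of a formyl group, so C9 has its own hydrogen and its own carbonyl oxygen.

The step as drawn: `COC[C:5](=[O:4])/[CH:1]=[C:3](/C)[O:7][CH:9]=O>>COC/[C:5]([O:4][CH:9]=O)=[CH:1]/[C:3](C)=[O:7]`.

As drawn, from left to right, this step is a 1,5-shift of an acyl group between the two oxygens of an enol ester of a 1,3-dicarbonyl compound.

Reading across the arrow, C9 leaves O7 and ends up on O4. So O4-C9 forms and O7-C9 breaks. Those are the one bond made and the one bond lost. The rest of the chain swaps its pattern to match: C5-C1 rises to a double bond and C3-O7 rises to a double bond, and O4-C5 and C1-C3 each drop to a single bond. The methoxymethyl group stays on C5 and the methyl group stays on C3. The formyl hydrogen stays on C9.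

What would one guess from the drawing alone? From the structures one would expect the conjugated chain to keep the two oxygens close. The forecaster pictured O4 attacking the formyl carbon C9 with the bond from C9 to O7 loosening. The formyl carbon should be an electrophilic partner for O4. O4 should gain nucleophilic character as the pi system shifts toward C3 and O7. The forecaster reasoned that O4-C9 would change before O7-C9. A tetrahedral-like arrangement at C9 should build up before O7-C9 has stretched much. The forecaster expected no real intermediate and a single transition state, because the chain would hold the atoms in place and the leaving oxygen would be stabilised by conjugation as part of the new ketone at C3. The forecaster thought the two ends almost mirror images that would differ in little beyond where the methyl and methoxymethyl groups sit. The forecaster concluded that the step would be close to thermoneutral and that the transition state should be central. The forecaster judged the height of the barrier by treating this as a neutral move of an acyl group between two oxygens.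

Now the path itself. What follows is electronic energy at B3LYP-D3(BJ)/def2-SVP in the gas phase wherever nothing else is named, with each barrier counted from the minimum at the reactant end of the path. The bond orders are of Wiberg's kind, in the IAO basis.

The pair to keep an eye on from here is O4-C9 and O7-C9, the bond marked as forming and the bond marked as breaking. Where does C9 stand between its two oxygens near the top of the climb? At 50% of the stretch of the path in which the bonds change the electronic energy at B3LYP-D3(BJ)/def2-SVP in the gas phase is 11.6 kcal/mol above the minimum at the reactant end of the path, with O4-C9 at 1.70 Å (bond order 0.50), O7-C9 at 1.67 Å (0.55).

And where does the transition state lie? The transition state comes at 52% of the stretch of the path in which the bonds change. The blind forecast that the transition state would be central holds: judged by how far the bond changes have come, the transition state is central.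

Do the two bonds change one after the other? O4-C9 and O7-C9 are about equally far along at the transition state. O4-C9 is half changed at 51% of the stretch of the path in which the bonds change, and O7-C9 is half changed at 51% of that stretch. As to the sequence, the blind forecast that O4-C9 would change before O7-C9 along the path does not hold: along the path O4-C9 and O7-C9 change together.

How high is the top? The climb belongs to an 11.6 kcal/mol barrier in electronic energy above the minimum at the reactant end of the path at B3LYP-D3(BJ)/def2-SVP in the gas phase. Beside it stands a 12.8 kcal/mol barrier in electronic energy above the minimum at the reactant end of the path at ωB97M-V/def2-TZVP//B3LYP-D3(BJ)/def2-SVP in the gas phase. On the barrier's height, the blind forecast of 29.0 kcal/mol for the barrier in electronic energy above the minimum at the reactant end of the path at B3LYP-D3(BJ)/def2-SVP in the gas phase came out 17.4 kcal/mol too high. The blind forecast that the path would run in one stage holds: the path has a single stage.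

Then the same pair of bonds again, on the far side of the saddle point, with C9 now nearer its new partner in the drawing's sense of the arrow. At 75% of the stretch of the path in which the bonds change the electronic energy at B3LYP-D3(BJ)/def2-SVP in the gas phase is 6.5 kcal/mol above the minimum at the reactant end of the path, with O4-C9 at 1.45 Å (bond order 0.84), O7-C9 at 2.06 Å (0.18). The point at 75% of that stretch is not the path's end: its energy stands 5.4 kcal/mol above the minimum at the product end of the path. The step has a reaction energy of 1.1 kcal/mol in electronic energy between the minima at the two ends of the path at B3LYP-D3(BJ)/def2-SVP in the gas phase.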